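`CC[N+:5](=[CH2:9])[O-:2].FC(F)(F)[C:1]#[C:7]C(F)(F)F`

Look at the drawings before any energy. The alkyne `FC(F)(F)[C:1]#[C:7]C(F)(F)F` has a trifluoromethyl group on each of its two triple-bonded carbons, C1 and C7, and it is the same molecule in all four reactions. Its partner is a nitrone: a methylene end, C9, double-bonded to a positively charged nitrogen, N5, which also holds a negatively charged oxygen, O2. C9 carries hydrogens and O2 carries no group at all. The one place that varies is the group on N5.

With the ethyl member, the whole reaction reads `CC[N+:5](=[CH2:9])[O-:2].FC(F)(F)[C:1]#[C:7]C(F)(F)F>>CC[N:5]1[CH2:9][C:1](C(F)(F)F)=[C:7](C(F)(F)F)[O:2]1`. Two bonds form, C9-C1 and O2-C7. C9-N5 drops to a single bond, and C1-C7 is drawn triple in the alkyne and double in the product. At the transition state the reacting atoms C9, C1, C7, O2 and N5 form a ring of five atoms, in every member. In the product, N5 sits inside that ring, bonded to both C9 and O2, and the varied group hangs on it as a substituent.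

So where does the varied group stand relative to the action? It is bonded straight to N5, which takes up no new bond as drawn. The carbon bonded to N5 lies two bonds from C9 and two bonds from O2, the two atoms that do take up new bonds.

Now the groups themselves. The ethyl member `[CH2:9]=[N+:5]([O-:2])CC` has a plain two-carbon chain on N5. In `[CH2:9]=[N+:5]([O-:2])C1CC1` the carbon on N5 belongs to a cyclopropyl ring of three atoms. The allyl member `C=CC[N+:5](=[CH2:9])[O-:2]` has a methylene on N5, with a carbon-carbon double bond beginning at the next carbon. In `[CH2:9]=[N+:5]([O-:2])c1ccccc1` N5 is bonded straight to a carbon of the phenyl ring. The four can be sorted in two ways. Ethyl and allyl join N5 through a methylene carbon, cyclopropyl and phenyl through a ring carbon. Cut the other way, allyl and phenyl hold carbon-carbon double bonds, and ethyl and cyclopropyl hold none.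

That leaves three things open. How high is the barrier for each member? How far have the new bonds come at the transition state, and how evenly? And which other quantity moves from member to member along with the barrier?

For all the energies that come next, unless something else is named, an energy here is an electronic energy at ωB97M-V/def2-TZVP on geometries from B3LYP-D3(BJ)/def2-SVP in the gas phase, and a barrier is counted from the complex of the two partners. Take the ethyl and cyclopropyl pair: in the calculation, the barrier in electronic energy above the complex of the two partners at ωB97M-V/def2-TZVP//B3LYP-D3(BJ)/def2-SVP in the gas phase for the ethyl member, 8.4 kcal/mol, and that for the cyclopropyl member, 9.2 kcal/mol, are about the same. Turn to the pair with double bonds in the group, and the computed result is that the barrier in electronic energy above the complex of the two partners at ωB97M-V/def2-TZVP//B3LYP-D3(BJ)/def2-SVP in the gas phase for the phenyl member, 6.5 kcal/mol, is lower than that for the allyl member, 7.9 kcal/mol. All four barriers lie inside a range of 2.7 kcal/mol between the lowest and the highest value of the barrier in electronic energy above the complex of the two partners at ωB97M-V/def2-TZVP//B3LYP-D3(BJ)/def2-SVP in the gas phase in the series.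

What do the new bonds look like at the top of the climb? For this question, the bond orders are of Wiberg's kind, in the IAO basis, at B3LYP-D3(BJ)/def2-SVP. The transition state is early in all four members. The optimised structures have it that the two forming bonds have made 27% of their change in bond order on average at the transition state of the ethyl member, and the two forming bonds have made 27% of their change in bond order on average at the transition state of the allyl member. The other pair reads the same way: the two forming bonds have made 29% of their change in bond order on average at the transition state of the cyclopropyl member, and the two forming bonds have made 25% of their change in bond order on average at the transition state of the phenyl member. Bond by bond in the cyclopropyl member, C9-C1 has covered 31% of the way to its product bond order at the transition state of the cyclopropyl member, and O2-C7 has covered 27% of the way to its product bond order. By the computed verdict, C9-C1 and O2-C7 are about equally far along at the transition state of the cyclopropyl member.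

How evenly do the two new bonds change across the series? The calculation gives a synchronicity of 0.98 at the transition state of the ethyl member and a synchronicity of 0.98 at the transition state of the allyl member. Beside these stand a synchronicity of 0.96 at the transition state of the phenyl member and a synchronicity of 0.93 at the transition state of the cyclopropyl member.

Now the reaction energies. From the calculation, in rising order of the reaction energy in electronic energy between the minima at the two ends of the path at ωB97M-V/def2-TZVP//B3LYP-D3(BJ)/def2-SVP in the gas phase: the phenyl member, -54.1 kcal/mol, and the allyl member, -53.3 kcal/mol, about the same; the ethyl member, -51.6 kcal/mol; the cyclopropyl member, -49.5 kcal/mol. Does the reaction energy go along with the barrier here? Among the four members, in every pair that differs in both, the lower barrier in electronic energy above the complex of the two partners at ωB97M-V/def2-TZVP//B3LYP-D3(BJ)/def2-SVP in the gas phase goes with the lower reaction energy between the minima at the two ends of the path; in one further pair the barrier differs though the reaction energy does not.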